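`[H]/N=[C:4](\C)[N:5](O)[C:1](C)=[O:6]`

I start with the ring. Four atoms carry the whole change: C4, N5, C1 and O6. At the saddle point they close into a ring of four atoms, and every bond that changes lies on its edge.

Now the reactant, `[H]/N=[C:4](\C)[N:5](O)[C:1](C)=[O:6]`. N5 bears a hydroxy group and two carbon neighbours. One neighbour is C4, the imine carbon with its methyl group. The other is C1, the acetyl carbon, double-bonded to O6. That much I read straight off the drawing.

Now the product, `[H]/N=[C:4](\C)[O:6]/[C:1](C)=[N:5]/O`. C4 sits on O6. N5 keeps its hydroxy group and is joined to C1 alone. So the imidoyl group has moved from nitrogen to oxygen.

I go round the ring bond by bond. C4-O6 forms. C4-N5 breaks. C1-N5 rises to a double bond. C1-O6 drops to a single bond. Four changes, one step, and nothing outside the ring is touched.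

The questions come next. How high is the saddle point above the reactant minimum? How much does that number move when the level changes? Where does the product minimum lie?

I fix the convention once: the level is B3LYP-D3(BJ)/def2-SVP in the gas phase and the energies are given in electronic energy, unless something else is named; a barrier is counted from the minimum at the reactant end of the path. The saddle point and the minima on both sides were optimised there. Every other level is a single point on those geometries.

I take the geometry's own level to begin with. For the climb the calculation gives a barrier of 59.5 kcal/mol in electronic energy above the minimum at the reactant end of the path at B3LYP-D3(BJ)/def2-SVP in the gas phase. Changing the level, the calculation gives a barrier of 59.8 kcal/mol in electronic energy above the minimum at the reactant end of the path at M06-2X/def2-TZVP//B3LYP-D3(BJ)/def2-SVP in the gas phase. At the remaining level it gives a barrier of 57.1 kcal/mol in electronic energy above the minimum at the reactant end of the path at ωB97M-V/def2-TZVP//B3LYP-D3(BJ)/def2-SVP in the gas phase.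

Next the two ends of the path. The calculation gives a reaction energy in electronic energy between the minima at the two ends of the path at B3LYP-D3(BJ)/def2-SVP in the gas phase that comes to 22.5 kcal/mol. The next level in the same order gives a reaction energy in electronic energy between the minima at the two ends of the path at M06-2X/def2-TZVP//B3LYP-D3(BJ)/def2-SVP in the gas phase that comes to 18.3 kcal/mol. The remaining level gives a reaction energy in electronic energy between the minima at the two ends of the path at ωB97M-V/def2-TZVP//B3LYP-D3(BJ)/def2-SVP in the gas phase that comes to 18.4 kcal/mol.

Only now the shifts of the barrier, in the same order of levels. According to the calculation, going from B3LYP-D3(BJ)/def2-SVP to M06-2X/def2-TZVP//B3LYP-D3(BJ)/def2-SVP, in electronic energy in the gas phase, moves the barrier, counted from the minimum at the reactant end of the path, by 0.3 kcal/mol, which counts as about the same. For the other pair, going from B3LYP-D3(BJ)/def2-SVP to ωB97M-V/def2-TZVP//B3LYP-D3(BJ)/def2-SVP, in electronic energy in the gas phase, lowers the barrier, counted from the minimum at the reactant end of the path, by 2.4 kcal/mol.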